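Take nothing on trust, and begin with the drawing, atom by atom. The ring in `C[C:9]1=[CH:8][N:2](C)[C:6](=[O:1])[C:4]1=O` has five members: N2, C6, C4, C9 and C8. N2 carries a methyl group and is bonded to C6 and to C8, a ring carbon with one hydrogen. C6 carries O1 as its carbonyl oxygen. Its neighbour C4 is a second carbonyl carbon, so two carbonyl groups sit side by side in the ring. C9 bears a methyl group and is joined to C8 by the ring's double bond.

Now set the two sides of the arrow against each other: `C[C:9]1=[CH:8][N:2](C)[C:6](=[O:1])[C:4]1=O>>C[C:9](/[CH:8]=[N:2]/C)=[C:4]=O.[C-:6]#[O+:1]`.

As drawn, from left to right, this step is a loss of carbon monoxide from a pyrrole-2,3-dione to an imidoylketene.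

Check the atoms. Every heavy atom on the left reappears on the right, and C6 and O1 leave as one unit, `[C-:6]#[O+:1]`. C6 is the atom to watch: it is the only ring atom that loses both of its ring neighbours. Two bonds break, N2-C6 and C6-C4. The drawing demands more of the chain that stays behind: N2-C8 rises to a double bond, C4-C9 rises to a double bond, and C9-C8 drops to a single bond; in the unit that leaves, C6-O1 rises to a triple bond. The methyl groups on N2 and C9 stay where they are drawn.

Distances and energies lie outside a drawing; for those the calculation has to speak. The setting, unless another is named: electronic energy, B3LYP-D3(BJ)/def2-SVP, the gas phase, with a barrier measured from the minimum at the reactant end of the path. By bond order is meant the Wiberg bond order in the IAO basis, by charge the IAO charge.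

How long are N2-C6 and C6-C4 at a point on the way up? 24% into the stretch of the path in which the bonds change, the electronic energy at B3LYP-D3(BJ)/def2-SVP in the gas phase stands at 30.4 kcal/mol above the minimum at the reactant end of the path; N2-C6 is 1.67 Å long (bond order 0.78), C6-C4 is 1.85 Å long (0.68).

The path has a single stage.

Where, then, does the transition state lie? The transition state lies at 57% of the stretch of the path in which the bonds change.

How high does it stand, and what does a second calculation on the same geometry say? The climb comes out as a 46.6 kcal/mol barrier at B3LYP-D3(BJ)/def2-SVP in the gas phase, in electronic energy, above the minimum at the reactant end of the path, and beside it stands a 45.3 kcal/mol barrier at ωB97M-V/def2-TZVP//B3LYP-D3(BJ)/def2-SVP in the gas phase, in electronic energy, above the minimum at the reactant end of the path.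

How far have the bond changes come at that transition state? Judged by how far the bond changes have come at the transition state, 72% on average (under 40% early, over 60% late), the transition state is late; the per cent of the stretch says where it lies on the way, which is another measure.

What are the lengths and bond orders of N2-C6 and C6-C4 at the saddle point? 57% into the stretch of the path in which the bonds change, the electronic energy at B3LYP-D3(BJ)/def2-SVP in the gas phase stands at 46.6 kcal/mol above the minimum at the reactant end of the path; N2-C6 is 2.12 Å long (bond order 0.29), C6-C4 is 2.21 Å long (0.28).

From the point at 57% of that stretch the energy has 9.1 kcal/mol yet to fall to the minimum at the product end of the path. The step carries a 37.5 kcal/mol reaction energy at B3LYP-D3(BJ)/def2-SVP in the gas phase, in electronic energy, between the minima at the two ends of the path. B3LYP-D3(BJ)/def2-SVP puts this step's reaction energy too high: on the same geometries ωB97M-V/def2-TZVP gives +29.4 kcal/mol.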